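`C/[N:7]=[CH:8]/[CH-:6][N+:9]#[C:1]C1CCCC1`

Start at the two ends of this chain, and tell me what you see. N7 carries a methyl group, and C1 carries a cyclopentyl ring. Between those two atoms lie C8 and C6, each with one hydrogen, and then N9. C6 bears the formal minus charge, and N9 bears the formal plus charge. Here is the step as drawn: `C/[N:7]=[CH:8]/[CH-:6][N+:9]#[C:1]C1CCCC1>>C[n:7]1[cH:8][cH:6][n:9][c:1]1C1CCCC1`.

As drawn, from left to right, this step is a ring closure of a C-imidoyl nitrile ylide to an imidazole.

What has to happen to the bonds? C1-N7 forms, and this new bond closes the ring. Count the ring atoms of the product: N7, C8, C6, N9 and C1, five in all. Write the product with alternating bonds, and you can read off three further changes: C8-N7 drops to a single bond, C6-C8 rises to a double bond, and C1-N9 drops from a triple to a double bond. What about the formal charges? The product as drawn carries none.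

Now to the calculation. The saddle point and the minima on both sides were optimised at B3LYP-D3(BJ)/def2-SVP, and each other level here is a single point on those geometries. For the energies, the level is B3LYP-D3(BJ)/def2-SVP in the gas phase, the energies are given in electronic energy and a barrier is counted from the reactant at its lowest located minimum, unless something else is named.

Two questions are open for you. How high is the barrier to this ring closure? And what becomes of that number at each of the other levels?

Take the shifts one at a time, beginning with the other basis set. Set against B3LYP-D3(BJ)/def2-SVP, B3LYP-D3(BJ)/6-31G(d)//B3LYP-D3(BJ)/def2-SVP moves the barrier, counted from the reactant at its lowest located minimum, by 0.2 kcal/mol: the two values count as about the same; both barriers are in electronic energy in the gas phase.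

Now change the name of the functional and keep the basis set of the geometry's own level. Set against B3LYP-D3(BJ)/def2-SVP, ωB97X-D/def2-SVP//B3LYP-D3(BJ)/def2-SVP moves the barrier, counted from the reactant at its lowest located minimum, by 0.7 kcal/mol: the two values count as about the same; both barriers are in electronic energy in the gas phase.

And the barriers themselves, in that same order of levels? Level after level on the same structures (the saddle point and the minima on both sides, from B3LYP-D3(BJ)/def2-SVP), the barrier in electronic energy above the reactant at its lowest located minimum in the gas phase reads 3.7 kcal/mol at B3LYP-D3(BJ)/def2-SVP, 3.5 kcal/mol at B3LYP-D3(BJ)/6-31G(d) and 3.0 kcal/mol at ωB97X-D/def2-SVP.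

What about the whole step, from one end to the other? At the geometry's own level, the calculation arrives at a -56.6 kcal/mol reaction energy at B3LYP-D3(BJ)/def2-SVP in the gas phase, in electronic energy, between the reactant and the product, each at its lowest located minimum.

The single point with the other basis set gives a -55.8 kcal/mol reaction energy at B3LYP-D3(BJ)/6-31G(d)//B3LYP-D3(BJ)/def2-SVP in the gas phase, in electronic energy, between the reactant and the product, each at its lowest located minimum.

Finally, the remaining single point gives a -66.0 kcal/mol reaction energy at ωB97X-D/def2-SVP//B3LYP-D3(BJ)/def2-SVP in the gas phase, in electronic energy, between the reactant and the product, each at its lowest located minimum.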